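At the reactant end of the path, before any bond has started to change, the reaction as drawn is `Clc1ccc([S@:3]([CH2:5][CH:9]=[CH2:6])=[O:2])cc1>>Clc1ccc([S:3][O:2][CH2:6][CH:9]=[CH2:5])cc1`. The step drawn here, read from left to right, is a [2,3]-sigmatropic rearrangement of an allylic sulfoxide or selenoxide (the Mislow-Evans type).

The structure on the left is a sulfoxide. Its sulfur, S3, is bonded to three groups: O2 through a drawn double bond, a para-chlorophenyl ring, and an allyl chain attached through C5. The chain runs from C5 through C9 to C6. C5 is a methylene group bonded to S3 and C9. C9 bears one hydrogen and is doubly bonded to C6, which is a methylene end with two hydrogens. The three carbons of the chain bear hydrogen and no other substituent. O2 is bonded to S3 alone. The sulfur is drawn with a defined configuration, and it is the one stereocentre in the molecule.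

The structure on the right is an allyl sulfenate ester. The para-chlorophenyl ring is still on S3, but S3 now has just one other neighbour, O2, joined by a single bond. O2 is bonded to C6, C6 is singly bonded to C9, and C9 is doubly bonded to C5, now the methylene end of the chain. The allyl group has therefore turned end for end: the carbon that was bonded to sulfur is now an alkene carbon, and the carbon that was an alkene end is now bonded to oxygen. The product is drawn with no stereocentre.

Five bonds change in this step. C6-O2 forms as a new bond. C5-S3 breaks. C9-C5 rises to a double bond, C6-C9 drops to a single bond, and S3-O2 drops to a single bond. At the saddle point, the reacting atoms S3, O2, C6, C9 and C5 form a ring of five atoms. The chlorine stands on the benzene ring, on the carbon opposite the one bonded to S3. The bonds of that ring are untouched from one end of the path to the other.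

Counted from the minimum at the reactant end of the path, the energies are electronic, at B3LYP-D3(BJ)/def2-SVP in the gas phase; how far a bond has come is measured by the share made of its change in Wiberg bond order from end to end of the path. This step's barrier is 11.4 kcal/mol and its reaction energy -9.7 kcal/mol. The saddle point has C6-O2 at 2.11 Å (bond order 0.34) and C5-S3 at 2.49 Å (bond order 0.33). There the two forming and breaking bonds have come 47% of their way on the mean; in its class, 43 steps computed alike, the median is 45% and eight of ten lie between 39% and 48%: this step lies at the upper edge of that span, within a point of its end. Of these steps the half with a reaction energy of -10.6 kcal/mol or under has its saddle points at a median of 42%, the other half at 47%: in this class the bonds have come less far at the saddle points of the more downhill steps; this step is of the less downhill half. Its class beside two others computed alike, in the order of their median reaction energies; each gives that median and the median of how far the bonds have come at the saddle points: 39 steps of the kind a gas-phase shift of a hydrogen from oxygen to silicon within the Lewis adduct of a silylene with a single water or alcohol molecule, the second half of the insertion into the O-H bond: -55.9 kcal/mol, 60%; this step's own class, 43 steps: -10.6 kcal/mol, 45%; 70 steps of the kind a 1,5-electrocyclisation of a vinyldiazo compound to a 3H-pyrazole: -2.4 kcal/mol, 41%. On a next step of this step's class allow for 6 points to either side of the class's median: eight of ten or more of its steps lie within that; less far the more downhill that next step is. Oxidised sulfur needs a larger basis than def2-SVP. With the geometries unchanged, a better level, ωB97M-V/def2-TZVP, gives this step a barrier of 23.8 kcal/mol. For steps of this kind ωB97M-V/def2-TZVP puts the reaction energy about 10 kcal/mol higher than B3LYP-D3(BJ)/def2-SVP does, which would make it about 0 kcal/mol for this step. At ωB97M-V/def2-TZVP the median reaction energy for this step's class would be about -2 kcal/mol in place of -10.6 kcal/mol. At ωB97M-V/def2-TZVP the median reaction energy for the 1,5-electrocyclisation of a vinyldiazo compound to a 3H-pyrazole would be about -9 kcal/mol in place of -2.4 kcal/mol. By experiment, the equilibrium between an allylic sulfoxide and its sulfenate usually lies on the side of the sulfoxide.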